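Let us put the reactant on the board, `[H]/N=[C:6](\[C:3](=C)O)[NH:1][NH2:9]`, and read off who sits where. C6 is the carbon in the middle: it carries an imine nitrogen by a double bond, the nitrogen N1, and the carbon C3. C3 bears a hydroxyl group and a terminal methylene group by a double bond. N1 continues to N9, the end of the hydrazine unit, and H9 is one of the hydrogens on N9. The products are `[H]/[O+]=[CH:3]\[CH2-]` and `[H]/N=[C-:6]/[NH+:1]=[N:9]/[H]`. So the bookkeeping is short: C3-H9 forms, C6-C3 breaks and N9-H9 breaks, and the molecule comes apart into two fragments.

What would one say from the drawing alone? The forecaster reasoned that H9 has to bridge N9 and C3 across a small cyclic array that aligns them poorly. It expected the fragmentation to cost energy overall, since the hydrazine end should be a reluctant donor of hydrogen and the fragments should be polarised. From these two points the forecaster concluded that the barrier should be high, and that the transition state should lie late. On the sequence, the forecaster argued that H9 would have to leave N9 ahead of any real strength in its new bond to C3. It pictured the hydrogen transfer as the opening stage, and it expected the carbon-carbon cleavage to finish as a second stage through the same single transition state.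

Now we walk along the path. Two conventions before any value goes on the board: bond orders are Wiberg bond orders in the IAO basis, and what follows is electronic energy at B3LYP-D3(BJ)/def2-SVP in the gas phase wherever nothing else is named, with each barrier counted from the minimum at the reactant end of the path.

We begin at the reactant end and look at where H9 stands between its two partners and at the distance from C6 to C3: at 1% of the stretch of the path in which the bonds change the electronic energy at B3LYP-D3(BJ)/def2-SVP in the gas phase is 30.7 kcal/mol above the minimum at the reactant end of the path, with C3-H9 at 2.02 Å (bond order 0.04), C6-C3 at 1.64 Å (0.89), N9-H9 at 1.04 Å (0.88).

How high is the top? The climb comes out as a barrier of 76.0 kcal/mol in electronic energy above the minimum at the reactant end of the path at B3LYP-D3(BJ)/def2-SVP in the gas phase. A single-point energy on the same geometry gives a barrier of 84.9 kcal/mol in electronic energy above the minimum at the reactant end of the path at ωB97M-V/def2-TZVP//B3LYP-D3(BJ)/def2-SVP in the gas phase. On the height, then: the blind forecast of 40.0 kcal/mol for the barrier in electronic energy above the minimum at the reactant end of the path at B3LYP-D3(BJ)/def2-SVP in the gas phase was 36.0 kcal/mol too low.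

Where along the stretch does that top sit? The transition state comes at 42% of the stretch of the path in which the bonds change. As for its character, the blind forecast that the transition state would be late holds: judged by how far the bond changes have come, the transition state is late.

Next we look just past the top, again at H9 and at the gap between C6 and C3: at 50% of the stretch of the path in which the bonds change the electronic energy at B3LYP-D3(BJ)/def2-SVP in the gas phase is 75.3 kcal/mol above the minimum at the reactant end of the path, with C3-H9 at 1.15 Å (bond order 0.76), C6-C3 at 2.08 Å (0.30), N9-H9 at 1.73 Å (0.16).

That leaves the question of sequence for the two bonds to hydrogen. N9-H9 reaches half of its change at 31% of the stretch of the path in which the bonds change, and C3-H9 reaches half of its change at 32% of that stretch. The blind forecast that N9-H9 would change before C3-H9 along the path does not hold: along the path N9-H9 and C3-H9 change together. For the carbon-carbon bond, C6-C3 reaches half of its change at 38% of the stretch of the path in which the bonds change. Regarding the overall shape of the path, the blind forecast that the path would run in two stages does not hold: along the path the bonds change in one stage.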